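`[H]/[N:2]=[CH:5]/C.C[C:4](C)=[C:3](C)C`

Four labelled atoms carry the bonds to be made and broken, N2, C3, C4 and C5: `[H]/[N:2]=[CH:5]/C.C[C:4](C)=[C:3](C)C>>C[C:4]1(C)[NH:2][C@H:5](C)[C:3]1(C)C`. In this step a carbon-carbon bond forms, a carbon-nitrogen bond forms, a carbon-carbon double bond becomes a single bond and a carbon-nitrogen double bond becomes a single bond; the steps of its class, steps that start from two molecules, taken from a public data set and computed anew, all share this pattern of bonds between the same elements. For the class it counts which bonds change and which of them share an atom, nothing else in the molecules; no member has more than 10 non-hydrogen atoms. One molecule, `[H]/[N:2]=[CH:5]/C`, is the imine of acetaldehyde with a bare hydrogen on nitrogen: N2 carries that hydrogen and its double bond to C5, and C5 carries one methyl group and one hydrogen. The other, `C[C:4](C)=[C:3](C)C`, is tetramethylethylene, an alkene with no hydrogen on its double bond: C3 and C4 each carry two methyl groups. As drawn, C3 and C4 are the same kind of carbon, and only the labels tell them apart. In this step C3-C5 forms, joining the imine carbon to one alkene carbon, and C4-N2 forms, joining the imine nitrogen to the other alkene carbon. C4-C3 drops to a single bond, and C5-N2 drops to a single bond. The product, `C[C@H:5]1[NH:2][C:4](C)(C)[C:3]1(C)C`, is an azetidine, with a new four-membered ring of one nitrogen and three carbons and no double bond anywhere. N2 now bears one hydrogen between C4 and C5. C5 is a stereocentre, drawn with a defined configuration, and C3 and C4 are ring carbons that bear no hydrogen. In this class two molecules meet at the saddle point; level, geometries and harmonic frequencies: B3LYP-D3(BJ)/def2-SVP; ideal gases, 298.15 K, 1 atm each; barriers count from the separated molecules. A free energy of activation holds more than the electronic barrier: the changes in zero-point energy and thermal enthalpy, and the entropy change times minus the temperature. In free energy the barrier of this step reads 76.9 kcal/mol, in electronic energy 62.8 kcal/mol: they differ by the correction, +14.1 kcal/mol. Two molecules become one unit at the saddle point, so free motion turns into vibration: the entropy term alone comes to +14.5 kcal/mol. 82 steps of the class are counted: their median correction is +13.4 kcal/mol, and four of five run from +12.1 kcal/mol to +14.4 kcal/mol; this step's correction lies inside that range. Adding 13.4 kcal/mol to the electronic barrier of each of these steps gave the one in free energy to within 1.3 kcal/mol in at least four cases in five: the margin to keep. This step's own sum, 76.2 kcal/mol, misses the computed 76.9 kcal/mol by 0.7 kcal/mol: inside the margin.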